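`COc1ccc([C:8]#[N+:3][CH2-:1])cc1.C[C:2]#[CH:5]`

The bonds to be made are C8-C5 and C1-C2, and the labelled reaction shows where they go: `COc1ccc([C:8]#[N+:3][CH2-:1])cc1.C[C:2]#[CH:5]>>COc1ccc([C:8]2=[N:3][CH2:1][C:2](C)=[CH:5]2)cc1`. As drawn, from left to right, this step is a 1,3-dipolar cycloaddition of a nitrile ylide to an alkyne.

The nitrile ylide `[CH2-:1][N+:3]#[C:8]c1ccc(OC)cc1` presents a chain of three reacting atoms: C8, N3 and C1. C8 is joined to N3 by a triple bond and carries a benzene ring, which bears a methoxy group para to C8. N3 carries the positive formal charge and has no substituent beyond C8 and C1. C1 is a methylene end with two hydrogens, and it carries the negative formal charge. The alkyne `[CH:5]#[C:2]C` is propyne: C2 and C5 are joined by a triple bond, C2 bears a methyl group, and C5 is the terminal carbon with its one hydrogen.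

The drawn product fixes which end meets which. C8, with its aryl group, is bonded to C5, the carbon with the hydrogen. C1, the methylene end, is bonded to C2, the carbon with the methyl group. C8-C5 forms and C1-C2 forms; these are the two new bonds, and no bond breaks. C5-C2 drops to a double bond. C1-N3 is drawn as a single line on both sides of the arrow. The carbon-nitrogen link next to the aryl group is drawn triple in the ylide and double in the product.

Going round the product `COc1ccc([C:8]2=[N:3][CH2:1][C:2](C)=[CH:5]2)cc1` from C8, the atoms run N3, C1, C2, C5 and back to C8. This ring is five-membered, with four carbons and one nitrogen, and it holds two double bonds. In it, C8 bears the aryl group and is double-bonded to N3. C1 is a methylene group between N3 and C2. C2 bears the methyl group and is double-bonded to C5, and C5 keeps its hydrogen. The product carries no formal charges.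

Energies are electronic, at B3LYP-D3(BJ)/def2-SVP in the gas phase, counted from the complex of the two partners; how far a bond has come means the share made of its change in Wiberg bond order between the path's two ends. The step has a barrier of 12.0 kcal/mol and a reaction energy of -87.6 kcal/mol. At the saddle point C8-C5 measures 2.44 Å (bond order 0.22) and C1-C2 measures 2.50 Å (bond order 0.20). 19%: so far, on the mean, the two forming bonds have come at the saddle point; over 46 steps of the class, computed alike, the median is 16%, and the middle eight tenths run from 14% to 20%: this step lies at the upper edge of that span, within a point of its end. Cut in two at their median reaction energy, -91.5 kcal/mol, these steps stand so: the more downhill half has its saddle points at a median of 16%, the other half at 17%: within a point of each other: in this class the two halves do not part; this step is of the less downhill half. Its class beside two others computed alike, in the order of their median reaction energies; each gives that median and the median of how far the bonds have come at the saddle points: this step's class, 46 steps: -91.5 kcal/mol, 16%; a hetero-Diels-Alder reaction of a heterodiene with an alkene, 165 steps: -29.0 kcal/mol, 35%; a loss of dihydrogen from a five-membered ring (a 1,4-elimination across the ring), 128 steps: +10.1 kcal/mol, 47%. Eight of ten or more of the steps of this step's class keep within 4 points of its median; allow for as much on a next step of the class.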